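Start with me at the reactant end of the path, with the drawn structures in front of you. Here is the step, with labels on the reacting atoms: `COC(=O)[C:5]1=[CH:2][C@H:3]2C[C@@H](C)[C@@H:9]1[O:7][C:1]2=O>>COC(=O)[C:5]1=[CH:9][C@H](C)C[CH:3]=[CH:2]1.O=[C:1]=[O:7]`. The step drawn here, read from left to right, is a retro-Diels-Alder loss of carbon dioxide from the bicyclic adduct of a 2-pyrone and an alkene.

Read the left side of that equation. You see a six-membered carbon ring with a bridge across it. Going round the ring, you pass C5, C2, C3, a methylene group, the carbon with the methyl group, and C9. C5 carries the ester group and is double-bonded to C2. The bridge has two atoms: O7 sits on C9, and the carbonyl carbon C1 sits on C3, with O7 and C1 joined to each other.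

Now read the right side. You find two molecules: a six-membered ring with two double bonds, and carbon dioxide. Every carbon of the ring on the left is still in the ring on the right, and the ester group stays on C5. What has to go? Read the labels on both sides and you see that C3-C1 breaks and C9-O7 breaks, and C1 leaves with O7. O7-C1 rises to a double bond. In the ring, C3-C2 rises to a double bond, C5-C9 rises to a double bond, and C2-C5 drops to a single bond. The drawing leaves open how high the climb is and in what order the two bonds go.

Two conventions for what comes next. By bond order is meant the Wiberg bond order in the IAO basis, by charge the IAO charge. Unless the sentence names something else, read every energy as electronic energy at B3LYP-D3(BJ)/def2-SVP in the gas phase and every barrier as measured from the minimum at the reactant end of the path.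

Turn to the two breaking bonds, C3-C1 and C9-O7, as the calculation has them. 3% of the way along the stretch of the path in which the bonds change, the electronic energy at B3LYP-D3(BJ)/def2-SVP in the gas phase lies 9.8 kcal/mol above the minimum at the reactant end of the path; C3-C1 measures 1.54 Å (bond order 0.91), C9-O7 measures 1.61 Å (0.82).

Do these two bonds change together, or one after the other? Along the path C9-O7 changes before C3-C1. In the calculation, C9-O7 is half changed at 40% of the stretch of the path in which the bonds change, and C3-C1 is half changed at 57% of that stretch. Along the path the bonds change in one stage.

Where does the transition state lie? 52% of the stretch of the path in which the bonds change lies before the transition state.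

How high does it stand? The climb comes out as a barrier of 32.7 kcal/mol in electronic energy above the minimum at the reactant end of the path at B3LYP-D3(BJ)/def2-SVP in the gas phase. Beside it stands a barrier of 38.9 kcal/mol in electronic energy above the minimum at the reactant end of the path at ωB97M-V/def2-TZVP//B3LYP-D3(BJ)/def2-SVP in the gas phase.

And which breaking bond has moved further at that saddle point? At the transition state, C3-C1 is less advanced than C9-O7.

Go back to C3-C1 and C9-O7 once more, and look at the atoms on the far side of the saddle point. 97% of the way along the stretch of the path in which the bonds change, the electronic energy at B3LYP-D3(BJ)/def2-SVP in the gas phase lies 13.5 kcal/mol above the minimum at the reactant end of the path; C3-C1 measures 2.39 Å (bond order 0.08), C9-O7 measures 2.43 Å (0.03). At 97% of that stretch the path is not yet at its end: the energy there lies 20.6 kcal/mol above the minimum at the product end of the path. For the whole step, the calculation gives a -7.1 kcal/mol reaction energy in electronic energy between the minima at the two ends of the path at B3LYP-D3(BJ)/def2-SVP in the gas phase.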